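The methyl member: `[CH:2]#[CH:8].C[S:6][OH:4]>>C[S@:6]([CH:8]=[CH2:2])=[O:4]`

The 3-pyridyl member: `[CH:2]#[CH:8].c1cncc([S:6][OH:4])c1>>c1cncc([S@:6]([CH:8]=[CH2:2])=[O:4])c1`

Read from left to right, both reactions drawn here are of one class: each is a syn addition of a sulfenic acid to an alkyne over five centres, giving the vinyl sulfoxide.

The single change between the two structures is the group on S6: a methyl group in the methyl member, a 3-pyridyl ring in the 3-pyridyl member. That group is bonded directly to S6, an atom that gains a bond in the reaction, and none of its own bonds form or break. The pyridine ring has six atoms, one of them nitrogen, and one ring carbon stands between that nitrogen and the carbon attached to sulfur. In both members one partner is the alkyne ethyne, whose carbons C2 and C8 each bear one hydrogen and share a triple bond. The other partner is the sulfenic acid, in which S6 carries the varied group and the hydroxyl oxygen O4, with H4 on O4. Two bonds form and one breaks, the same three in both members: O4-H4 breaks, C2-H4 forms at one alkyne carbon, and C8-S6 forms at the other. C2 and C8 end up joined by a double bond. O4 stays on S6, drawn with a single bond in the acid and a double bond in the product. The methyl member gives a sulfoxide with methyl and vinyl groups on S6, the 3-pyridyl member one with 3-pyridyl and vinyl groups on S6.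

One set of geometries, from B3LYP-D3(BJ)/def2-SVP, serves both levels; the numbers compared are electronic energies in the gas phase; which barrier is the lower is said only for gaps over 1.0 kcal/mol; the two barriers have the same kind of zero: the separated molecules. The methyl member comes to a barrier of 11.8 kcal/mol at B3LYP/def2-SVP, the 3-pyridyl member to one of 13.1 kcal/mol; the methyl member's is the lower by 1.3 kcal/mol. At B3LYP-D3(BJ)/def2-SVP the barrier is 7.6 kcal/mol for the methyl member and 8.1 kcal/mol for the 3-pyridyl member, a gap of 0.5 kcal/mol: too close to call. The change from B3LYP/def2-SVP to B3LYP-D3(BJ)/def2-SVP moves the methyl member's barrier by -4.2 kcal/mol and the 3-pyridyl member's by -5.0 kcal/mol; the gap, the 3-pyridyl member's barrier less the methyl member's, goes from +1.3 kcal/mol to +0.5 kcal/mol: a move of 0.8 kcal/mol. Taking the counted pairs of the class together, 274 pairs of 197 reactions, 6.4 kcal/mol is the median size of a barrier's move and 0.5 kcal/mol that of a gap's; eight of ten gaps move by 1.0 kcal/mol or less; among the 125 pairs with a called gap at B3LYP/def2-SVP the order is the same at B3LYP-D3(BJ)/def2-SVP for 93, the other way round for 1 and too close to call for 31; this pair is among those counted. Where a further pair of the class comes in, the gap at B3LYP/def2-SVP stands for the gap at B3LYP-D3(BJ)/def2-SVP, give or take 1.0 kcal/mol in eight cases of ten; a single barrier is another matter: its median move, 6.4 kcal/mol, is at least twice the gap's, 0.5 kcal/mol; how true either level is lies outside these numbers. With 0.8 kcal/mol, the move of this pair's gap lies within the allowance of 1.0 kcal/mol; the pair's order, called at B3LYP/def2-SVP, comes too close to call at B3LYP-D3(BJ)/def2-SVP.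

How often such an estimate holds was counted on some computed cases of the class; for further cases it may hold less often.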